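The bonds to be made and broken can be read from the labels in `COC(=O)C[N+:9](=[CH2:3])[O-:1].C[C:8]#[CH:5]>>COC(=O)C[N:9]1[CH2:3][C:8](C)=[CH:5][O:1]1`. The step drawn here, read from left to right, is a 1,3-dipolar cycloaddition of a nitrone to an alkyne.

Take the partners as drawn. The nitrone `[CH2:3]=[N+:9]([O-:1])CC(=O)OC` offers a chain of three reacting atoms: C3, N9 and O1. C3 is a methylene carbon with two hydrogens, double-bonded to N9. N9 carries the formal positive charge. O1 is bonded to N9 by a single bond and carries the formal negative charge. The third substituent on N9 is a second methylene group, which leads on to a methyl ester; no bond in that chain changes. The alkyne `[CH:5]#[C:8]C` is propyne. Its two reacting atoms are C8, which bears the methyl group, and C5, which bears the one hydrogen of the triple bond.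

Now the changes, bond by bond. Two bonds form. C3-C8 is a new carbon-carbon bond, joining the methylene end of the nitrone to the alkyne carbon with the methyl group. O1-C5 is a new carbon-oxygen bond, joining the nitrone oxygen to the alkyne carbon with the hydrogen. No bond breaks outright. C3-N9 drops to a single bond. C8-C5 drops to a double bond, and the methyl group and the hydrogen stay where they were. N9-O1 is drawn as a single bond on both sides of the arrow.

The product `COC(=O)C[N:9]1[CH2:3][C:8](C)=[CH:5][O:1]1` has a new five-membered ring of one nitrogen, one oxygen and three carbons. Its N9 is a neutral nitrogen that still bears the ester chain, and its O1 is a neutral ring oxygen bonded to N9 and C5.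

B3LYP-D3(BJ)/def2-SVP for energies, geometries and harmonic frequencies alike, ideal gases at 298.15 K and 1 atm each; in this class two molecules meet at the saddle point, and barriers count from the separated molecules. From electronic to Gibbs free energy a barrier adds three changes: zero-point energy, thermal enthalpy, and entropy times minus the temperature. A correction of +13.9 kcal/mol leads from 7.6 kcal/mol in electronic energy to 21.5 kcal/mol in free energy. Two molecules become one unit at the saddle point, so free motion turns into vibration: the entropy term alone comes to +13.0 kcal/mol. Over 201 counted reactions of the class: a median of +13.1 kcal/mol, +12.0 kcal/mol to +14.2 kcal/mol for four in five; here it lies inside that range. A margin of 1.1 kcal/mol around the electronic barrier plus 13.1 kcal/mol took in at least four in five of these reactions: keep it for a further reaction. This reaction's own sum, 20.7 kcal/mol, misses the computed 21.5 kcal/mol by 0.8 kcal/mol: inside the margin.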